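`CC[CH:2]=[C:8]=O.CC[CH:9]=[C:3]=O`

Look first at what sits on the reacting atoms. In each molecule an ethyl group and a hydrogen sit on the end carbon, C2 in one and C9 in the other, and that carbon is double-bonded to a central carbon, C8 or C3, which carries the oxygen. You can write the reaction as `CC[CH:2]=[C:8]=O.CC[CH:9]=[C:3]=O>>CC[C@H:2]1[C:8](=O)[C@H:9](CC)[C:3]1=O`. As drawn, from left to right, this step is a [2+2] cycloaddition of two ketenes to a cyclobutane-1,3-dione.

Which bonds change? C2-C3 forms and C8-C9 forms. C2-C8 drops to a single bond, and C9-C3 drops to a single bond. The product is a four-membered ring with two ketone carbons and two carbons that each carry an ethyl group.

How high should the climb be? From the structures alone, one would expect the central carbon to be strongly electrophilic and the end carbon to be nucleophilic. The forecaster reasoned that charge separation would build up on the way to the saddle point. The forecaster argued that the gas phase would offer no solvent to stabilise that polarisation. The ethyl groups on C2 and C9 should raise the barrier further by hindering the approach and by making the end carbon a poorer acceptor, though here the forecaster mistook the end carbon for the acceptor, which in a ketene is the central carbon. The forecaster reasoned that turning cumulated carbonyls into ordinary ketones would be strongly favourable and would outweigh the cost of the four-membered ring. The two ethyl groups should trim that gain somewhat.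

Now to the calculation, and to its convention: barriers are counted from the separated molecules; unless something else is named they are given in electronic energy, in the gas phase, at ωB97M-V/def2-TZVP//B3LYP-D3(BJ)/def2-SVP. How high is the climb? The calculation gives a 17.8 kcal/mol barrier in electronic energy above the separated molecules at ωB97M-V/def2-TZVP//B3LYP-D3(BJ)/def2-SVP in the gas phase. The blind forecast of 28.0 kcal/mol for the barrier in electronic energy above the separated molecules at ωB97M-V/def2-TZVP//B3LYP-D3(BJ)/def2-SVP in the gas phase was 10.2 kcal/mol too high. For the whole step, you get a reaction energy in electronic energy between the separate, relaxed molecules of the two sides at ωB97M-V/def2-TZVP//B3LYP-D3(BJ)/def2-SVP in the gas phase that comes to -29.6 kcal/mol. The blind forecast of -22.0 kcal/mol for the reaction energy in electronic energy between the separate, relaxed molecules of the two sides at ωB97M-V/def2-TZVP//B3LYP-D3(BJ)/def2-SVP in the gas phase was 7.6 kcal/mol too high.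

From where do you count? Start from the complex instead, and the same saddle point carries a 20.6 kcal/mol barrier in electronic energy above the complex of the two partners at ωB97M-V/def2-TZVP//B3LYP-D3(BJ)/def2-SVP in the gas phase. Counted from the complex of the two partners the barrier in electronic energy at B3LYP-D3(BJ)/def2-SVP in the gas phase is 3.9 kcal/mol higher than counted from the separated molecules. The depth of the complex is no sharp number here: in a double-zeta basis close partners borrow each other's basis functions, and that lowers both the complex and the transition state by a few kcal/mol against the separated molecules.

What happens if you keep the geometries and change the level? On the geometries optimised at B3LYP-D3(BJ)/def2-SVP, the saddle point's and those of the minima on both sides, the barrier in electronic energy above the separated molecules in the gas phase comes to 13.9 kcal/mol at B3LYP-D3(BJ)/def2-SVP, 16.5 kcal/mol at M06-2X/6-31G(d), 12.5 kcal/mol at PBE0-D3(BJ)/def2-TZVP and 17.8 kcal/mol at ωB97M-V/def2-TZVP. Which way does the barrier move from the geometry's own level? In electronic energy in the gas phase, the change from B3LYP-D3(BJ)/def2-SVP to M06-2X/6-31G(d)//B3LYP-D3(BJ)/def2-SVP raises the barrier, counted from the separated molecules, by 2.6 kcal/mol. Now the opposite direction: in electronic energy in the gas phase, the change from B3LYP-D3(BJ)/def2-SVP to PBE0-D3(BJ)/def2-TZVP//B3LYP-D3(BJ)/def2-SVP lowers the barrier, counted from the separated molecules, by 1.4 kcal/mol.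

Last comes the medium, back on the geometry's own level. Going from the gas phase to a conductor-like polarizable continuum model of toluene at B3LYP-D3(BJ)/def2-SVP, in electronic energy, lowers the barrier, counted from the separated molecules, by 3.1 kcal/mol. With the second model of that solvent, going from the gas phase to the SMD (solvation model based on density) continuum model of toluene at B3LYP-D3(BJ)/def2-SVP, in electronic energy, lowers the barrier, counted from the separated molecules, by 2.4 kcal/mol. The next solvent also has two models, and the first gives this: going from the gas phase to a conductor-like polarizable continuum model of acetonitrile at B3LYP-D3(BJ)/def2-SVP, in electronic energy, lowers the barrier, counted from the separated molecules, by 6.0 kcal/mol. And the second? Going from the gas phase to the SMD (solvation model based on density) continuum model of acetonitrile at B3LYP-D3(BJ)/def2-SVP, in electronic energy, lowers the barrier, counted from the separated molecules, by 6.2 kcal/mol.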